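`C=[N:5][C:7](=C)OC[CH:3]=O`

Look at the two drawings with me, and begin where the forecaster began. The forecaster pictured one exchange of two groups between two carbon atoms. It reasoned that N5 and H3 would both bridge C3 and C7 at the transition state. To the forecaster, that should give a tight arrangement of four atoms, tied up further by the methylene group and the oxygen atom between the two carbons.

Before we go on with that reasoning, read the structures yourself. The reactant is `C=[N:5][C:7](=C)OC[CH:3]=O` and the product is `C=[N:5][C:3](=O)CO[CH:7]=C`. In the reactant, H3 is the aldehyde hydrogen on C3, and N5 is bonded to C7, which also carries a terminal methylene group and the ether oxygen. In the product, N5 is bonded to the carbonyl carbon C3, and the former H3 is bonded to C7. What has to change between the two drawings? C7-H3 forms, C3-N5 forms, C3-H3 breaks, and C7-N5 breaks. The four reacting atoms make a ring of four at the saddle point.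

Now the height of the barrier. The forecaster reasoned that two strong bonds would have to be loosened at once, with no intermediate to give relief. It thought that the hydrogen would be forced into a bent bridge between the two carbons. The forecaster judged that the groups on C7 and C3 would help the exchange, but it expected the tight bridged geometry to outweigh that help.

And where should the hydrogen be? The forecaster assumed that the product would lie below the reactant. From that it inferred that H3 should be found nearer to C3 than to C7. The forecaster argued that the two migrations would be coupled, with neither of them near its beginning or near its completion, so it concluded that the transition state would be central.

That is the forecast; turn now to the saddle point. Its geometry shows 1.48 Å for C7-H3 and 1.49 Å for C3-N5 and 1.76 Å for C3-H3 and 1.49 Å for C7-N5 at the transition state. The distances put H3 nearer to C7, so the guess that it would be nearer to C3 does not hold. To ask how much bonding lies in those distances you need a definition: the charges are IAO charges and the bond orders are of Wiberg's kind, in the IAO basis, at B3LYP-D3(BJ)/def2-SVP on the data set's geometries. For the two bonds to hydrogen the calculation gives a C7-H3 bond order of 0.39 at the transition state and a C3-H3 bond order of 0.21. For the two bonds to nitrogen it gives a C3-N5 bond order of 0.86 and a C7-N5 bond order of 0.86. How far has each bond changed? On the bonds to hydrogen: C7-H3 stands at 41% of its change in bond order, and C3-H3 stands at 76% of its change in bond order. On the bonds to nitrogen: C3-N5 stands at 67% of its change in bond order, and C7-N5 stands at 20% of its change in bond order. Within the pair at C7, C7-H3 is further along than C7-N5 at the transition state. Over the whole ring, on average the four forming and breaking bonds stand at 51% of their change in bond order at the transition state, and the calculation gives a synchronicity of 0.73 at the transition state.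

Only now do we need energies, and a convention for them: what follows is electronic energy at B3LYP-D3/TZVP in the gas phase wherever nothing else is named, with each barrier counted from the reactant as the data set optimised it on its own. The RGD1 data set gives the energies, at B3LYP-D3/TZVP; ours, on the set's geometries, are the bond orders and charges, at B3LYP-D3(BJ)/def2-SVP; the set assigned the saddle point to this reaction with a trained classifier, and it reports no path followed from it at a DFT level. How high is the saddle point? The calculation gives a barrier in electronic energy at B3LYP-D3/TZVP in the gas phase (above the reactant as the data set optimised it on its own) that comes to 68.9 kcal/mol. Between the two sides it gives a reaction energy of -4.5 kcal/mol in electronic energy at B3LYP-D3/TZVP in the gas phase (between the molecules of the two sides, each as the data set optimised it on its own). For the way back it gives a 73.4 kcal/mol reverse barrier in electronic energy at B3LYP-D3/TZVP in the gas phase (above the product as the data set optimised it on its own).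

Take the verdicts one at a time. On the barrier: the blind forecast of 52.0 kcal/mol for the barrier in electronic energy at B3LYP-D3/TZVP in the gas phase (above the reactant as the data set optimised it on its own) came out 16.9 kcal/mol too low. On the forming bond to hydrogen: the blind forecast of 1.45 Å for C7-H3 at the transition state came out 0.03 Å too short, which counts as a hit. On the breaking bond to hydrogen: the forecast of 1.35 Å for C3-H3 came out 0.41 Å too short. On the position of the saddle point: the blind forecast that the transition state would be central holds: the saddle point is central.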